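`[BH3-:7][NH3+:1].C[C:8](C)=[N:4]c1cccnc1`

In both reactions the partner `[BH3-:7][NH3+:1]` stays the same, and the reacting atoms stay the same too: H1 passes from N1 to N4, and H7 passes from B7 to C8. Two bonds form, H1-N4 and H7-C8, and two break, H1-N1 and B7-H7, while C8-N4 drops to a single bond. C8 carries two methyl groups in each case. For the 3-pyridyl member the step reads `[BH3-:7][NH3+:1].C[C:8](C)=[N:4]c1cccnc1>>[BH2:7][NH2:1].C[CH:8](C)[NH:4]c1cccnc1`, and for the (methoxycarbonyl)methyl member it reads `[BH3-:7][NH3+:1].COC(=O)C[N:4]=[C:8](C)C>>[BH2:7][NH2:1].COC(=O)C[NH:4][CH:8](C)C`.

One thing differs: the group on N4. In the 3-pyridyl member a ring carbon is bonded to N4; in the (methoxycarbonyl)methyl member a methylene carbon bearing the ester group is bonded there. The varied group thus sits directly on a reacting atom, one that gains a bond to hydrogen. What does this change do to the barrier, and what do the two transition states look like?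

Energies are given in electronic energy at ωB97M-V/def2-TZVP//B3LYP-D3(BJ)/def2-SVP in the gas phase, unless something else is named, and a barrier is counted from the separated molecules. In the calculation, from the (methoxycarbonyl)methyl member to the 3-pyridyl member the barrier in electronic energy above the separated molecules at ωB97M-V/def2-TZVP//B3LYP-D3(BJ)/def2-SVP in the gas phase goes up by 1.7 kcal/mol, from 10.8 kcal/mol to 12.5 kcal/mol.

Now the transition states of the two members. Charges are IAO charges and bond orders are Wiberg bond orders in the IAO basis, at B3LYP-D3(BJ)/def2-SVP. As for their place on the path, the transition state is early in both members.

The group stands on N4. The bonds to ask about next are those of H1, the hydrogen that moves to N4. How do H1-N1 and H1-N4 stand in each member? At the transition state of the 3-pyridyl member, H1-N1 and H1-N4 are about equally far along, and at the transition state of the (methoxycarbonyl)methyl member, H1-N1 and H1-N4 are about equally far along.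

Then comes H7, which moves from B7 to C8. How do its two bonds stand? At the transition state of the 3-pyridyl member, B7-H7 and H7-C8 are about equally far along, and B7-H7 and H7-C8 are about equally far along at the transition state of the (methoxycarbonyl)methyl member. The two hydrogens can also be set against each other: at the transition state of the 3-pyridyl member, H1-N4 and B7-H7 are about equally far along, and at the transition state of the 3-pyridyl member, H1-N1 and B7-H7 are about equally far along.

What of the charges on the reacting atoms, the overall progress of the bonds and their synchronicity? The two members are about the same in the mean share of their change in bond order that the four forming and breaking bonds have made, the charge on H1, the charge on N1, the charge on B7, the charge on H7, the charge on C8, the charge on N4 and the synchronicity, all at the transition state.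

Where does the step end? Both members give `BN`, along with `CC(C)Nc1cccnc1` from the 3-pyridyl member and `COC(=O)CNC(C)C` from the (methoxycarbonyl)methyl member. The reaction energy in electronic energy between the separate, relaxed molecules of the two sides at ωB97M-V/def2-TZVP//B3LYP-D3(BJ)/def2-SVP in the gas phase for the (methoxycarbonyl)methyl member, -28.7 kcal/mol, and that for the 3-pyridyl member, -28.2 kcal/mol, are about the same.

The barriers can also be read at the level of the optimised geometries: the barrier in electronic energy above the separated molecules at B3LYP-D3(BJ)/def2-SVP in the gas phase for the (methoxycarbonyl)methyl member, 1.7 kcal/mol, is lower than that for the 3-pyridyl member, 5.6 kcal/mol.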